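Question: for the addition of `[O-:7][N+:8]#[C:4]Cl` to `O=C1[CH:2]=[CH:5]C(=O)C(F)=C1`, how high is the barrier at each of the levels applied to one set of optimised structures, and how does each differ from the value at the geometry's own level?

At the saddle point the reacting atoms C4, N8, O7, C5 and C2 form a ring of five atoms, and every bond that changes lies in it. The labelled reaction is `Cl[C:4]#[N+:8][O-:7].O=C1C=C(F)C(=O)[CH:5]=[CH:2]1>>O=C1C=C(F)C(=O)[C@@H:5]2[O:7][N:8]=[C:4](Cl)[C@H:2]12`. In `Cl[C:4]#[N+:8][O-:7]` the carbon C4 carries the chlorine and is joined by a triple bond to N8, which bears the positive formal charge; O7, attached to N8, bears the negative one. In `O=C1C=C(F)C(=O)[CH:5]=[CH:2]1` the atoms C2 and C5 are the two ends of the ring double bond that carries only hydrogens; each of them stands next to a carbonyl group, and the fluorine sits on the other double bond, which takes no part. Two bonds form: C4-C2 is a new bond between carbons, and O7-C5 is a new bond from oxygen to carbon. Within the same step C4-N8 drops to a double bond and C2-C5 drops to a single bond. The product `O=C1C=C(F)C(=O)[C@@H:5]2[O:7][N:8]=[C:4](Cl)[C@H:2]12` has both formal charges gone and holds two new stereocentres, at C2 and at C5.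

The saddle point and the minima on both sides were optimised at B3LYP-D3(BJ)/def2-SVP in the gas phase; every other level is a single point on those structures. What is open is this: how high is the barrier at the geometry's own level, what does each other level give, and which way and by how much does each differ?

On conventions, what follows is electronic energy at B3LYP-D3(BJ)/def2-SVP in the gas phase wherever nothing else is named, with each barrier counted from the separated molecules. For the barriers, with the saddle point and the minima on both sides kept as optimised at B3LYP-D3(BJ)/def2-SVP, the barrier in electronic energy above the separated molecules in the gas phase comes to 0.9 kcal/mol at B3LYP-D3(BJ)/def2-SVP, 5.9 kcal/mol at M06-2X/6-311+G(d,p), 5.2 kcal/mol at M06-2X/6-31G(d), 9.4 kcal/mol at M06-2X/def2-TZVP and 5.7 kcal/mol at ωB97X-D/def2-SVP.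

The reaction energies come next. The geometry's own level yields a -42.5 kcal/mol reaction energy in electronic energy between the separate, relaxed molecules of the two sides at B3LYP-D3(BJ)/def2-SVP in the gas phase. Next stands a -53.3 kcal/mol reaction energy in electronic energy between the separate, relaxed molecules of the two sides at M06-2X/6-31G(d)//B3LYP-D3(BJ)/def2-SVP in the gas phase. With the next basis set the result is a -50.1 kcal/mol reaction energy in electronic energy between the separate, relaxed molecules of the two sides at M06-2X/6-311+G(d,p)//B3LYP-D3(BJ)/def2-SVP in the gas phase. Then comes a -45.6 kcal/mol reaction energy in electronic energy between the separate, relaxed molecules of the two sides at M06-2X/def2-TZVP//B3LYP-D3(BJ)/def2-SVP in the gas phase. The remaining level returns a -48.7 kcal/mol reaction energy in electronic energy between the separate, relaxed molecules of the two sides at ωB97X-D/def2-SVP//B3LYP-D3(BJ)/def2-SVP in the gas phase.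

Now the shifts of the barrier against the geometry's own level, in the same order. In electronic energy in the gas phase, the change from B3LYP-D3(BJ)/def2-SVP to M06-2X/6-31G(d)//B3LYP-D3(BJ)/def2-SVP raises the barrier, counted from the separated molecules, by 4.2 kcal/mol. In electronic energy in the gas phase, the change from B3LYP-D3(BJ)/def2-SVP to M06-2X/6-311+G(d,p)//B3LYP-D3(BJ)/def2-SVP raises the barrier, counted from the separated molecules, by 5.0 kcal/mol. In electronic energy in the gas phase, the change from B3LYP-D3(BJ)/def2-SVP to M06-2X/def2-TZVP//B3LYP-D3(BJ)/def2-SVP raises the barrier, counted from the separated molecules, by 8.5 kcal/mol. In electronic energy in the gas phase, the change from B3LYP-D3(BJ)/def2-SVP to ωB97X-D/def2-SVP//B3LYP-D3(BJ)/def2-SVP raises the barrier, counted from the separated molecules, by 4.7 kcal/mol.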